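`[CH2:4]1[C@H]2[C@@H](CNc3scc(n3)-c3ncccc3)[C@H]2[CH2:7][N:5]1[C:1]([CH:6]([CH3:2])C)=[O:3]`

The part that moves is the bond C1-N5, which joins the carbonyl carbon to the ring nitrogen in this molecule: `[CH2:4]1[C@H]2[C@@H](CNc3scc(n3)-c3ncccc3)[C@H]2[CH2:7][N:5]1[C:1]([CH:6]([CH3:2])C)=[O:3]`. What happens here is a turn around the bond from carbon to nitrogen in a tertiary amide. N5 sits in a five-membered ring fused to a cyclopropane, with the methylene carbons C4 and C7 on either side of it, and C1 carries an isopropyl group through C6. Behind the structures and energies stands the neural network potential OrbMol v2.

A forecaster saw the drawing, the kind of step and a note on the starting form, and no number. The forecaster reasoned that the lone pair on N5 gave C1-N5 partial double character, which a half-circle turn had to break partway round. The five-membered ring favoured a well-conjugated nitrogen, arguing for a barrier at least as high as in an open dialkyl amide, while C6 pushed against the neighbouring ring methylene, and that strain, easing as the amide twisted, trimmed it a little; with nothing around the molecule to stabilise the polar form, the climb stayed moderate. C4 and C7 looked almost like mirror partners, with only the distant arm on the cyclopropane to tell them apart (a mistake: the arm is attached on the ring system's mirror plane, so they are exact mirror partners, conformation aside), and the end was put almost level with the start, just above it. At the top, N5 was pictured as pyramidalising, which stretched the axis toward a single bond.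

Which atoms trade places? Before the turn C7 stands on the side of O3, and after the turn C4 does. The torsion O3-C1-N5-C7 runs from about 5° before the turn to 68° at the saddle point and to about -175° after the turn, and the dihedral angle O3-C1-N5-C4 runs from about 175° before the turn to -55° in the transition structure and to about 0° after the turn. At the saddle point C7 and C4 straddle the carbonyl plane and lean toward O3. What happens to the axis itself? C1-N5 runs from 1.36 Å before the turn to 1.44 Å in the transition structure and to 1.36 Å after the turn. The forecast of 1.44 Å for the axis at the saddle point met the computed value. The angle sum at N5 reads about 335° at the saddle, against 359° before the turn and 360° after the turn. C1-O3 stands at 1.21 Å at the transition state, against 1.22 Å before the turn and 1.23 Å after the turn, and C1-C6 stands at 1.51 Å in the transition structure, against 1.52 Å before the turn and 1.53 Å after the turn. Does the isopropyl group stay put? A turn about C6-C1 comes with the motion: the dihedral angle C2-C6-C1-O3 reads -122° in the transition structure, against about -80° before the turn and about 125° after the turn.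

Energies are gas-phase electronic energy, counted from the first minimum, if nothing else is said. The climb costs a barrier of 18.8 kcal/mol in electronic energy. One starting conformer lies behind the barrier. Add heat and entropy and you reach 18.9 kcal/mol as the free energy of activation at 298 K and one atmosphere (Grimme's treatment of low modes). For the barrier in electronic energy the forecast came to 16.0 kcal/mol, 2.8 kcal/mol too low. Only one of the two paths over the top was computed. Where does the walk end? The second minimum sits 2.6 kcal/mol above the first in electronic energy, which leaves 16.2 kcal/mol in electronic energy for the reverse step. The free energy of the step at 298 K comes to 3.1 kcal/mol. The guess for end minus start in electronic energy, 0.2 kcal/mol, ended up 2.4 kcal/mol too low. OrbMol v2 was built to copy ωB97M-V/def2-TZVPD.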